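The cyano group of the diene `N#C[c:3]1[cH:4][cH:2]o[cH:6]1` stands on C3, a ring carbon bonded to C6, and C6 and C2 are the two carbons beside the ring oxygen. The dienophile `COC(=O)[C:7](SC)=[CH2:5]` has a methylene end at C5 and carries the ester group and a methylthio group on C7. In the dienophile `COC(=O)[C:7](CO)=[CH2:5]` a hydroxymethyl group takes the place of the methylthio group on C7, and nothing else is changed. The reaction as drawn for the methylthio member is `N#C[c:3]1[cH:4][cH:2]o[cH:6]1.COC(=O)[C:7](SC)=[CH2:5]>>COC(=O)[C@@:7]1(SC)[C@@H:6]2O[C@@H:2]([CH:4]=[C:3]2C#N)[CH2:5]1`. C2-C5 and C6-C7 form in the same step. C5-C7 drops to a single bond, C2-C4 and C3-C6 each drop to a single bond, and C3-C4 rises to a double bond. The varied group sits directly on C7, an atom that gains a bond.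

From the structures one would expect the hydroxyl of the hydroxymethyl group to reach the ring oxygen or the ester carbonyl at the transition state, and that contact should stabilise it. The forecaster reasoned that the hydroxymethyl group would stay out of conjugation with the double bond. The sulfur lone pair of the methylthio group was expected to conjugate with the alkene and, mistakenly, with the ester, which is only cross-conjugated with the sulfur. Part of that stabilisation should be given up as C7 becomes tetrahedral. The methyl on sulfur was expected to add a further cost at the forming C6-C7 bond. The forecaster concluded that the hydroxymethyl member would have the lower barrier and that a definite gap would separate the two.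

The level is ωB97M-V/def2-TZVP//B3LYP-D3(BJ)/def2-SVP in the gas phase, the energies are given in electronic energy and a barrier is counted from the separated molecules, unless something else is named. Each member's transition state is the endo one; the exo paths are not compared here. The blind forecast that the hydroxymethyl member would have the lower barrier holds: the barrier in electronic energy above the separated molecules at ωB97M-V/def2-TZVP//B3LYP-D3(BJ)/def2-SVP in the gas phase for the methylthio member, 21.7 kcal/mol, is higher than that for the hydroxymethyl member, 17.5 kcal/mol. With the methylthio group on C7, the barrier in electronic energy above the separated molecules at ωB97M-V/def2-TZVP//B3LYP-D3(BJ)/def2-SVP in the gas phase of the methylthio member lies 4.2 kcal/mol above that of the hydroxymethyl member. On the gap itself, the blind forecast of 2.0 kcal/mol for the gap by which the hydroxymethyl member would lie below the other, both barriers taken in electronic energy above the separated molecules at ωB97M-V/def2-TZVP//B3LYP-D3(BJ)/def2-SVP in the gas phase, came out 2.2 kcal/mol too small.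

The charges are IAO charges and the bond orders are of Wiberg's kind, in the IAO basis, at B3LYP-D3(BJ)/def2-SVP. The varied group stands on C7. The bond to ask about next is C6-C7, set beside C2-C5 at the other end of the dienophile. For these two forming bonds, at the transition state of the hydroxymethyl member, C2-C5 is further along than C6-C7, and at the transition state of the methylthio member, C2-C5 is further along than C6-C7. The evenness of the change comes next: the synchronicity at the transition state of the hydroxymethyl member, 0.74, is larger than that at the transition state of the methylthio member, 0.66. Along the path, the transition state is central in both members. At C7 itself, the charge on C7 at the transition state of the hydroxymethyl member, -0.10 e, is more positive than that at the transition state of the methylthio member, -0.19 e. For the remaining quantities, the two members are about the same in the mean share of their change in bond order that the two forming bonds have made, the charge on C2, the charge on C6 and the charge on C5, all at the transition state.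

The step closes at the oxygen-bridged products, `COC(=O)[C@]1(SC)C[C@@H]2C=C(C#N)[C@H]1O2` for the methylthio member and `COC(=O)[C@]1(CO)C[C@@H]2C=C(C#N)[C@H]1O2` for the hydroxymethyl member. Between the two ends of the step, the reaction energy in electronic energy between the separate, relaxed molecules of the two sides at ωB97M-V/def2-TZVP//B3LYP-D3(BJ)/def2-SVP in the gas phase for the methylthio member, -13.6 kcal/mol, is higher than that for the hydroxymethyl member, -15.7 kcal/mol. For the level of the geometries, the barrier in electronic energy above the separated molecules at B3LYP-D3(BJ)/def2-SVP in the gas phase for the hydroxymethyl member, 11.3 kcal/mol, is lower than that for the methylthio member, 15.7 kcal/mol.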